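Let us start with what stands on the board. We have the azide `Fc1cccc([N:4]=[N+:1]=[N-:3])c1` and the alkene `O=[N+]([O-])[CH:6]=[CH2:7]`. In the azide the three nitrogens form a chain: N4 carries the aryl ring, N1 sits in the middle with a formal positive charge, and N3 is the bare end with a formal negative charge. The aryl ring has its fluorine meta to N4. In the alkene, C6 carries the nitro group and one hydrogen, and C7 is a methylene end. So each molecule has one reacting end that bears a group and one that bears none.

Two ends on each side give us two ways of joining them, and both ways close a five-membered ring. Put C6 on N4 and C7 on N3, and we are on the path named substituted carbon at substituted nitrogen: `Fc1cccc([N:4]=[N+:1]=[N-:3])c1.O=[N+]([O-])[CH:6]=[CH2:7]>>O=[N+]([O-])[C@@H:6]1[N:4](c2cccc(F)c2)[N:1]=[N:3][CH2:7]1`. Here N4-C6 and N3-C7 form. The other pairing puts C7 on N4 and C6 on N3, and this is the path named substituted carbon at terminal nitrogen: `Fc1cccc([N:4]=[N+:1]=[N-:3])c1.O=[N+]([O-])[CH:6]=[CH2:7]>>O=[N+]([O-])[C@H:6]1[N:3]=[N:1][N:4](c2cccc(F)c2)[CH2:7]1`. Here N4-C7 and N3-C6 form. On either path C6-C7 and N1-N4 drop to single bonds, and N1 stays in the ring between N4 and N3. Let us read the two products side by side. In one ring, C6 with its nitro group is bonded to N4 with its aryl ring. In the other, C6 is bonded to N3, and C7 sits next to N4. We have the same atoms and the same ring size, with two different sets of neighbours.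

What should we look for before we see any number? The forecaster reasoned that the nitro group would polarize the empty orbital of the alkene toward C7. It reasoned, mistakenly, that the filled orbital of the azide would have its largest lobe on N3, since the aryl ring on N4 would diminish the donor character there; in an azide that lobe is in fact on the substituted nitrogen, N4. From that mistaken premise, the forecaster judged that N3 and C7 would be the best matched pair of large coefficients. That pairing would place C6 beside N4. The forecaster expected that the substituted carbon at substituted nitrogen path would have the lower barrier.

The setting, unless another is named: electronic energy, ωB97M-V/def2-TZVP//B3LYP-D3(BJ)/def2-SVP, the gas phase, with a barrier measured from the separated molecules. The blind forecast that the substituted carbon at substituted nitrogen path would have the lower barrier does not hold: the barrier in electronic energy above the separated molecules at ωB97M-V/def2-TZVP//B3LYP-D3(BJ)/def2-SVP in the gas phase on the substituted carbon at substituted nitrogen path, 16.8 kcal/mol, and that on the substituted carbon at terminal nitrogen path, 15.9 kcal/mol, are about the same.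

With both barriers on the board, we can walk each path to its saddle point and ask what the two new bonds look like there. Bond orders are Wiberg bond orders in the IAO basis, at B3LYP-D3(BJ)/def2-SVP. We begin with the pairing of C6 on N4. N4-C6 at the transition state of the substituted carbon at substituted nitrogen path, 2.18 Å, is longer than N3-C7, 1.98 Å. N4-C6 stands at 30% of its change in bond order at the transition state of the substituted carbon at substituted nitrogen path, and N3-C7 stands at 45% of its change in bond order.

Now we put the same two questions to the other pairing, with C7 on N4 and C6 on N3. N4-C7 at the transition state of the substituted carbon at terminal nitrogen path, 2.04 Å, is shorter than N3-C6, 2.20 Å. N4-C7 stands at 40% of its change in bond order at the transition state of the substituted carbon at terminal nitrogen path, and N3-C6 stands at 32% of its change in bond order.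

Where along the way from the separated molecules to the ring do these saddle points stand? The transition state is early in both paths.

Let us come back to the gap between the two barriers. The barrier in electronic energy above the separated molecules at ωB97M-V/def2-TZVP//B3LYP-D3(BJ)/def2-SVP in the gas phase of the substituted carbon at terminal nitrogen path and that of the substituted carbon at substituted nitrogen path lie 0.9 kcal/mol apart, which counts as about the same. The substituted carbon at terminal nitrogen path and the substituted carbon at substituted nitrogen path lie too close to name a winner.

Next we look past the saddle points to the two five-membered rings. The reaction energy in electronic energy between the separate, relaxed molecules of the two sides at ωB97M-V/def2-TZVP//B3LYP-D3(BJ)/def2-SVP in the gas phase on the substituted carbon at terminal nitrogen path, -29.1 kcal/mol, is higher than that on the substituted carbon at substituted nitrogen path, -31.9 kcal/mol.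

We close with the two barriers once more, at the level that gave us the geometries. The barrier in electronic energy above the separated molecules at B3LYP-D3(BJ)/def2-SVP in the gas phase on the substituted carbon at substituted nitrogen path, 10.4 kcal/mol, and that on the substituted carbon at terminal nitrogen path, 10.8 kcal/mol, are about the same.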